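`[CH:8]#[N+:5][S-:1].CC(C)[C:4]1=[CH:7]CCC1`

What does replacing the isopropyl group on C4 by a 3-pyridyl group do to the addition of `[CH:8]#[N+:5][S-:1]` across the ring double bond of a cyclopentene?

In both alkenes, `CC(C)[C:4]1=[CH:7]CCC1` and `[CH:7]1=[C:4](c2cccnc2)CCC1`, the double bond joins the ring atoms C4 and C7. C4 carries the group that varies, and C7 carries one hydrogen. The group sits directly on an atom that gains a bond: C8-C4 forms at C4, and S1-C7 forms at the neighbouring ring carbon. C4-C7 drops to a single bond. The partner is the same in both members, with C8 joined to N5 and N5 joined to S1. C8-N5 is drawn as a triple bond in the reactant and as a double bond in the product.

From the structures one would expect the 3-pyridyl group to help. Its conjugation should lower the empty orbital of the alkene and improve overlap with the filled orbital of the partner. The forecaster reasoned that the ring nitrogen would reinforce this effect. The forecaster argued that the isopropyl group would offer no such help and would push the alkene orbitals in the wrong direction. It also thought that the branching at C4 would get in the way of the incoming carbon. The forecaster concluded that the 3-pyridyl member would have the lower barrier, and it guessed a size for the gap.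

Barriers are counted from the separated molecules; unless something else is named they are given in electronic energy, in the gas phase, at ωB97M-V/def2-TZVP//B3LYP-D3(BJ)/def2-SVP. On the direction of the effect, the blind forecast that the 3-pyridyl member would have the lower barrier holds: the barrier in electronic energy above the separated molecules at ωB97M-V/def2-TZVP//B3LYP-D3(BJ)/def2-SVP in the gas phase for the isopropyl member, 9.1 kcal/mol, is higher than that for the 3-pyridyl member, 7.4 kcal/mol. The blind forecast of 2.0 kcal/mol for the gap by which the 3-pyridyl member would lie below the other, both barriers taken in electronic energy above the separated molecules at ωB97M-V/def2-TZVP//B3LYP-D3(BJ)/def2-SVP in the gas phase, came out 0.3 kcal/mol too large, which counts as a hit. Going from the isopropyl group to the 3-pyridyl group on C4, the barrier in electronic energy above the separated molecules at ωB97M-V/def2-TZVP//B3LYP-D3(BJ)/def2-SVP in the gas phase of the 3-pyridyl member lies 1.7 kcal/mol below that of the isopropyl member.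

Then come the two transition states, where the bond to ask about is C8-C4, on the atom that carries the changed group. Its partner bond in the same step is S1-C7. Bond orders are Wiberg bond orders in the IAO basis, at B3LYP-D3(BJ)/def2-SVP. Where do the transition states lie on the path? The transition state is early in both members. How far have C8-C4 and S1-C7 come in each member? The two members are about the same in the mean share of their change in bond order that the two forming bonds have made, the share of its change in bond order that C8-C4 has made and the share of its change in bond order that S1-C7 has made, all at the transition state. Within the 3-pyridyl member, at the transition state of the 3-pyridyl member, C8-C4 and S1-C7 are about equally far along. How evenly do the two forming bonds change in the two members? The synchronicity at the transition state of the 3-pyridyl member, 0.97, is larger than that at the transition state of the isopropyl member, 0.89.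

Where does the step end? It closes the new ring in `CC(C)[C@]12C=NS[C@H]1CCC2` for the isopropyl member and in `C1=NS[C@@H]2CCC[C@]12c1cccnc1` for the 3-pyridyl member. For the two ends of the step, the reaction energy in electronic energy between the separate, relaxed molecules of the two sides at ωB97M-V/def2-TZVP//B3LYP-D3(BJ)/def2-SVP in the gas phase for the isopropyl member, -54.5 kcal/mol, is lower than that for the 3-pyridyl member, -51.8 kcal/mol. The method used for the geometries gives a second pair of barriers: the barrier in electronic energy above the separated molecules at B3LYP-D3(BJ)/def2-SVP in the gas phase for the 3-pyridyl member, 3.0 kcal/mol, is lower than that for the isopropyl member, 4.1 kcal/mol.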